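`C/[N+:6]([CH2-:9])=[CH:3]/c1ccc(F)cc1.C[C:2]#[CH:7]`

The ring of five reacting atoms, C2, C3, N6, C9 and C7, belongs to the step `C/[N+:6]([CH2-:9])=[CH:3]/c1ccc(F)cc1.C[C:2]#[CH:7]>>C[N:6]1[CH2:9][CH:7]=[C:2](C)[C@@H:3]1c1ccc(F)cc1`. The step drawn here, read from left to right, is a 1,3-dipolar cycloaddition of an azomethine ylide to an alkyne. On the left stands `[CH2-:9]/[N+:6](C)=[CH:3]\c1ccc(F)cc1`: N6 carries a formal positive charge and a methyl group, C3 is doubly bonded to N6 and holds the fluorophenyl ring, and C9 is a methylene end with a formal negative charge. Its partner `[CH:7]#[C:2]C` has the triple bond C2-C7, with a methyl group on C2 and a hydrogen on C7. In `C[C:2]1=[CH:7][CH2:9][N:6](C)[C@H:3]1c1ccc(F)cc1` these atoms close a five-membered ring, and N6 keeps its methyl group and has no formal charge. Two bonds form, C3-C2 and C9-C7. C3-N6 drops to a single bond. The triple bond C2-C7 of the alkyne is drawn as a double bond in the product.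

How high is the barrier between these two sides? Is that height one number, or does it move with the kind of energy quoted? And where does the step end?

For the energies that come next, unless the sentence names something else, read every energy as electronic energy at ωB97M-V/def2-TZVP on geometries from B3LYP-D3(BJ)/def2-SVP in the gas phase and every barrier as measured from the separated molecules. The calculation finds a 3.9 kcal/mol barrier in electronic energy above the separated molecules at ωB97M-V/def2-TZVP//B3LYP-D3(BJ)/def2-SVP in the gas phase. The saddle point stays the same in what follows, and the kind of energy is what changes from one sentence to the next.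

Zero-point energy is the next kind to consider, and with it the step has a 5.3 kcal/mol barrier in electronic energy with zero-point energy above the separated molecules at ωB97M-V/def2-TZVP//B3LYP-D3(BJ)/def2-SVP in the gas phase. The barrier, counted from the separated molecules, rises by 1.4 kcal/mol when electronic energy with zero-point energy takes the place of electronic energy at B3LYP-D3(BJ)/def2-SVP in the gas phase. Enthalpy comes next, with a 4.6 kcal/mol barrier in enthalpy above the separated molecules at ωB97M-V/def2-TZVP//B3LYP-D3(BJ)/def2-SVP in the gas phase. The barrier, counted from the separated molecules, moves by 0.7 kcal/mol when enthalpy takes the place of electronic energy at B3LYP-D3(BJ)/def2-SVP in the gas phase: the two values count as about the same. Free energy then brings the step to a 16.9 kcal/mol barrier in free energy (harmonic, 1 atm) above the separated molecules at ωB97M-V/def2-TZVP//B3LYP-D3(BJ)/def2-SVP in the gas phase. The barrier, counted from the separated molecules, rises by 13.0 kcal/mol when free energy (harmonic, 1 atm) takes the place of electronic energy at B3LYP-D3(BJ)/def2-SVP in the gas phase.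

The treatment of low modes after Grimme places the entropy of each vibration between that of a harmonic oscillator and that of a free rotor, the closer to the rotor the softer the vibration, and it leaves zero-point energy and enthalpy harmonic. With low modes so treated, the step shows a 17.2 kcal/mol barrier in free energy (low modes after Grimme, 1 atm) above the separated molecules at ωB97M-V/def2-TZVP//B3LYP-D3(BJ)/def2-SVP in the gas phase. The barrier, counted from the separated molecules, rises by 13.3 kcal/mol when free energy (low modes after Grimme, 1 atm) takes the place of electronic energy at B3LYP-D3(BJ)/def2-SVP in the gas phase.

The standard state is the remaining choice. A change of standard state gives a 15.0 kcal/mol barrier in free energy (harmonic, 1 M) above the separated molecules at ωB97M-V/def2-TZVP//B3LYP-D3(BJ)/def2-SVP in the gas phase. The barrier, counted from the separated molecules, rises by 11.1 kcal/mol when free energy (harmonic, 1 M) takes the place of electronic energy at B3LYP-D3(BJ)/def2-SVP in the gas phase. Applied to the treatment after Grimme, the same change gives a 15.3 kcal/mol barrier in free energy (low modes after Grimme, 1 M) above the separated molecules at ωB97M-V/def2-TZVP//B3LYP-D3(BJ)/def2-SVP in the gas phase. The barrier, counted from the separated molecules, rises by 11.4 kcal/mol when free energy (low modes after Grimme, 1 M) takes the place of electronic energy at B3LYP-D3(BJ)/def2-SVP in the gas phase.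

The step ends with a reaction energy of -81.1 kcal/mol in electronic energy between the minima at the two ends of the path at ωB97M-V/def2-TZVP//B3LYP-D3(BJ)/def2-SVP in the gas phase. The path also has a reaction energy of -75.6 kcal/mol in electronic energy between the minima at the two ends of the path at B3LYP-D3(BJ)/def2-SVP in the gas phase.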